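Start with what sits on the atoms in this reaction as drawn: `[CH:7]#[N+:8][CH2-:3].CO/[CH:4]=[CH:5]/C=O>>CO[C@@H:4]1[CH2:3][N:8]=[CH:7][C@H:5]1C=O`. On the left you have two molecules. Take the one without oxygen. What does it carry? Hydrogens and nothing else. C7 bears one hydrogen and is triply bonded to N8, N8 bears a formal plus charge, and C3 is a methylene end with a formal minus charge. So you have a chain of carbon, nitrogen and carbon, with a carbon at each end, and neither end carries a group.

Now the other molecule. C4 and C5 are joined by a double bond, drawn trans. C4 bears a hydrogen and a methoxy group, attached through its oxygen. C5 bears a hydrogen and a formyl group. Each carbon of the double bond therefore has one group, and the two groups are different.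

What has to happen to get from left to right? Look at the connections in the product. C7-C5 forms, and C3-C4 forms, both in the same step. The methylene end thus ends up on the carbon with the methoxy group, and the carbon with one hydrogen ends up on the carbon with the formyl group. C5-C4 drops to a single bond. The two ends of the chain are now tied to the two neighbouring carbons, so a ring closes. The product is a five-membered ring of C3, C4, C5, C7 and N8, with a double bond between N8 and C7. It bears no formal charges. The methoxy group stays on C4, the formyl group stays on C5, and the drawing gives both of these carbons a defined configuration. In the transition state of this step, the formyl group is s-cis to the reacting double bond between C4 and C5.

How high is the barrier of this step?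

Energies are electronic, at B3LYP-D3(BJ)/def2-SVP; the barrier is counted from the complex of the two partners; each number in a solvent rests on single points at the gas-phase geometries and is set against the gas phase; 0.5 kcal/mol or less counts as about the same. The calculation gives this step a barrier of 9.2 kcal/mol in the gas phase. Acetonitrile lowers the barrier by 0.2 kcal/mol in the conductor-like model and raises it by 0.3 kcal/mol in SMD: both count as about the same as in the gas phase. Toluene lowers the barrier by 0.1 kcal/mol in the conductor-like model and leaves it unchanged to the tenth of a kcal/mol in SMD: both count as about the same as in the gas phase. Acetonitrile and toluene leave the barrier about where the other does, 0.1 kcal/mol apart, both in the conductor-like model. Charges are IAO charges. The labelled atoms as drawn are C3, N8 and C7 in the chain and C4 and C5 at the double bond, and at them C7-C5 and C3-C4 form while C5-C4 drops to a single bond. At the transition state the labelled atoms bear 0.24 e less charge, signs aside, than at the reactant end of the path. Of every 100 steps computed alike whose labelled atoms bear over 0.10 e less charge, signs aside, at the transition state, acetonitrile in the conductor-like model lowers the barrier in 31, leaves it about the same in 36 and raises it in 33: this step is one of the 36 with about the same barrier; in SMD acetonitrile leaves this step's barrier about the same.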